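`COc1ccccc1[N:2]=[N+:9]=[N-:1].C1[CH:4]=[CH:6]1`

The ring of five atoms in which the bonds change runs from N2 through N9 and N1 to C6, across to C4 and back to N2. Three of these atoms belong to the azide `COc1ccccc1[N:2]=[N+:9]=[N-:1]`, and the remaining two are the alkene carbons of cyclopropene, `C1[CH:4]=[CH:6]1`. In the azide, N2 is bonded to the aromatic ring and to N9. N9 is the central nitrogen and carries a formal positive charge, while N1 is the terminal nitrogen and carries a formal negative charge. The methoxy group stands on the ring carbon next to the one bearing N2, and the other four positions of the aromatic ring hold hydrogen. Cyclopropene is a ring of three carbons with one double bond. That double bond is C4-C6. Each of C4 and C6 carries one hydrogen, and a methylene group, the third ring member, is bonded to both. Neither alkene carbon bears a substituent.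

Written with its labels, the reaction is `COc1ccccc1[N:2]=[N+:9]=[N-:1].C1[CH:4]=[CH:6]1>>COc1ccccc1[N:2]1[N:9]=[N:1][C@H:6]2C[C@@H:4]12`. In this one step N2-C4 forms and N1-C6 forms, while N2-N9 drops to a single bond and C4-C6 drops to a single bond. N9-N1 is drawn as a double bond on both sides of the equation, and the formal charges on N9 and N1 are absent from the product. The product, `COc1ccccc1[N:2]1[N:9]=[N:1][C@H:6]2C[C@@H:4]12`, is a triazoline of five ring atoms fused to a cyclopropane. The two rings share C4 and C6, and the methylene group remains the bridge between these carbons. The aromatic ring, with its methoxy group still beside the point of attachment, ends up on N2, which is also bonded to N9 and C4. N1 is bonded to N9 and C6, and C4 and C6 are drawn as stereocentres, each keeping its hydrogen.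

A card of this reaction's class is counted over 52 reactions that we have computed ourselves, each with a path that joins its two ends; each is, as drawn, a 1,3-dipolar cycloaddition of an azide to an alkene; all of them pair an azide with a cyclopropene. A barrier counts from the separated molecules; all energies are electronic, at ωB97M-V/def2-TZVP//B3LYP-D3(BJ)/def2-SVP in the gas phase. On the card the middle eight tenths of the barriers run from 13.7 kcal/mol to 15.8 kcal/mol, around a median of 14.8 kcal/mol. With each member left out in turn, the median of the others misses its barrier by 0.9 kcal/mol on the mean and comes within two kcal/mol for 90% of them. This reaction's own estimate, made without it, is 14.8 kcal/mol. Its calculated barrier is 13.4 kcal/mol. That lies under the lower end of the span of the card's middle eight tenths. The estimate is 1.4 kcal/mol too high; this miss is about as large as the card's mean error, 0.9 kcal/mol. At the saddle point, for N2-C4 eight of ten of the card's reactions have 2.21 Å to 2.31 Å, the card estimates 2.25 Å, and the calculation gives 2.21 Å; for N1-C6 eight of ten of the card's reactions have 2.19 Å to 2.26 Å, the card estimates 2.23 Å, and the calculation gives 2.22 Å. The saddle point is early, judged by how far the bond changes have come.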